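The bonds to be made and broken stand in the labelled drawing `CC[C:9]#[N+:7][N-:2]C.CO/[CH:8]=[CH:5]/C>>CC[C:9]1=[N:7][N:2](C)[C@@H:8](OC)[C@@H:5]1C`: C9-C5 and N2-C8 are made, and none is broken outright. As drawn, from left to right, this step is a 1,3-dipolar cycloaddition of a nitrile imine to an alkene. The nitrile imine `CC[C:9]#[N+:7][N-:2]C` has a chain of three atoms, C9, N7 and N2, with a triple bond between C9 and N7, a formal positive charge on N7 and a formal negative charge on N2. Its reacting ends are C9, which bears an ethyl group, and N2, which bears a methyl group. The alkene `C/[CH:5]=[CH:8]/OC` has its double bond between C8 and C5, with a methoxy group and a hydrogen on C8, a methyl group and a hydrogen on C5, and the methoxy and methyl groups trans across that bond. The new C9-C5 bond joins the nitrile carbon to the methyl-bearing alkene carbon, and the new N2-C8 bond joins the methylated nitrogen to the methoxy-bearing carbon. C5-C8 drops to a single bond, and C9-N7, triple in the nitrile imine, stands as a double bond in the product `CC[C:9]1=[N:7][N:2](C)[C@@H:8](OC)[C@@H:5]1C`. That product is a ring of five atoms, in the order C9, N7, N2, C8, C5, with no formal charges, and C8 and C5 are stereocentres, each drawn with a defined configuration. The zero of every barrier is the separated molecules; the geometries are those optimised in the gas phase, and a solvent model enters by single-point energies on them; one level serves throughout, B3LYP-D3(BJ)/def2-SVP, and the energies are electronic. The barrier of this step is 4.9 kcal/mol in the gas phase, 5.9 kcal/mol in a conductor-like polarizable continuum model of toluene, a shift of +1.0 kcal/mol with the change of medium. Taking the 217 counted steps of the class together, the barrier shifts by a median of +1.2 kcal/mol, in eight of ten steps by +0.8 kcal/mol to +1.7 kcal/mol; this step belongs to those counted and lies within that span. When a further step of the class is taken up, the class's rule gives that step's barrier in the conductor-like model of toluene as the one in the gas phase plus 1.2 kcal/mol, plus or minus 0.5 kcal/mol (so far does the span reach from its median); what the margin covers is the shift's spread among the counted steps, not a model's error. Taking this step as the case, 4.9 kcal/mol plus 1.2 kcal/mol is 6.1 kcal/mol; in the conductor-like model of toluene the calculation finds 5.9 kcal/mol, and that leaves 0.2 kcal/mol, inside the margin; with nothing added the gap would be 1.0 kcal/mol.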